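Notes to self, one step only: `Cl[Si:7]Cl.Clc1ccccc1[SiH3:8]>>Clc1ccccc1[SiH2:8][SiH:7](Cl)Cl`.

Two bonds have to be made, Si7-Si8 and Si7-H8, and one has to break, Si8-H8. On the left, Si7 carries two chlorines and nothing else, two bonds in all. Si8 is attached to a benzene ring, on the carbon beside the one with the chlorine, and it holds three hydrogens, one of them H8. On the right, Si7 has four bonds: the two chlorines, the former H8 and Si8. Si8 still has the ring and two hydrogens, and it now has Si7 in place of H8. The chlorine on the ring stays where it is. So H8 changes silicon, and the two silicons end up bonded to each other, all in the same step.

The step drawn here, read from left to right, is an insertion of a silylene into the Si-H bond of a hydrosilane.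

What I want to pin down: how high is the saddle point, what is the energy from one side of the step to the other, and how far do those values differ from level to level? The saddle point and the minima on both sides were optimised at B3LYP-D3(BJ)/def2-SVP, and every other level here is a single point on those structures. Here the level is B3LYP-D3(BJ)/def2-SVP in the gas phase, energies are told in electronic energy and a barrier is measured from the separated molecules, save where something else is named.

Starting with the geometry's own level, the step has a barrier that comes to 16.1 kcal/mol above the separated molecules, in electronic energy at B3LYP-D3(BJ)/def2-SVP in the gas phase. From side to side, the calculation finds a reaction energy that comes to -35.8 kcal/mol between the separate, relaxed molecules of the two sides, in electronic energy at B3LYP-D3(BJ)/def2-SVP in the gas phase.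

Now the basis set. The next level is B3LYP-D3(BJ)/def2-TZVP: the functional stays and the basis set changes. Its single points give the step a barrier that comes to 15.6 kcal/mol above the separated molecules, in electronic energy at B3LYP-D3(BJ)/def2-TZVP//B3LYP-D3(BJ)/def2-SVP in the gas phase. From side to side, the step comes out with a reaction energy that comes to -34.7 kcal/mol between the separate, relaxed molecules of the two sides, in electronic energy at B3LYP-D3(BJ)/def2-TZVP//B3LYP-D3(BJ)/def2-SVP in the gas phase. And against the barrier I started from? Going from B3LYP-D3(BJ)/def2-SVP to B3LYP-D3(BJ)/def2-TZVP//B3LYP-D3(BJ)/def2-SVP, in electronic energy in the gas phase, moves the barrier, counted from the separated molecules, by 0.5 kcal/mol: the two values count as about the same.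

Then comes ωB97X-D/def2-TZVP, another functional on that same basis set. Here the step has a barrier that comes to 15.9 kcal/mol above the separated molecules, in electronic energy at ωB97X-D/def2-TZVP//B3LYP-D3(BJ)/def2-SVP in the gas phase. Across the step as drawn, the calculation has a reaction energy that comes to -36.3 kcal/mol between the separate, relaxed molecules of the two sides, in electronic energy at ωB97X-D/def2-TZVP//B3LYP-D3(BJ)/def2-SVP in the gas phase. Same question about the barrier I started from. Going from B3LYP-D3(BJ)/def2-SVP to ωB97X-D/def2-TZVP//B3LYP-D3(BJ)/def2-SVP, in electronic energy in the gas phase, moves the barrier, counted from the separated molecules, by 0.2 kcal/mol: the two values count as about the same.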